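Here is the reaction as drawn: `O=c1o[cH:6][cH:2][cH:9][cH:3]1.c1csc([CH:1]=[CH2:4])n1>>O=C1O[C@@H:6]2[CH:2]=[CH:9][C@H:3]1[C@@H:1](c1nccs1)[CH2:4]2`. Look at the left side with me. C3 sits next to the carbonyl carbon of the ring, C6 sits next to the ring oxygen, and C2 and C9 link the two. On the partner, C1 carries the thiazole ring and C4 is a methylene end. What has to change? Two bonds form: C3-C1 forms and C6-C4 forms. C1-C4 drops to a single bond. In the ring, C3-C9 drops to a single bond, C2-C6 drops to a single bond, and C9-C2 rises to a double bond. The step drawn here, read from left to right, is a Diels-Alder reaction of a 2-pyrone with an alkene.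

How high is the saddle point above the two molecules? And when you quote "the barrier", which number do you mean? What follows is electronic energy at ωB97M-V/def2-TZVP on geometries from B3LYP-D3(BJ)/def2-SVP in the gas phase wherever nothing else is named, with each barrier counted from the separated molecules. On that footing, the calculation finds a barrier of 17.1 kcal/mol in electronic energy above the separated molecules at ωB97M-V/def2-TZVP//B3LYP-D3(BJ)/def2-SVP in the gas phase.

Now change the kind of energy, one move at a time. What does zero-point energy do? You get a barrier of 18.5 kcal/mol in electronic energy with zero-point energy above the separated molecules at ωB97M-V/def2-TZVP//B3LYP-D3(BJ)/def2-SVP in the gas phase. Enthalpy gives a barrier of 17.9 kcal/mol in enthalpy above the separated molecules at ωB97M-V/def2-TZVP//B3LYP-D3(BJ)/def2-SVP in the gas phase. Free energy gives a barrier of 31.7 kcal/mol in free energy (harmonic, 1 atm) above the separated molecules at ωB97M-V/def2-TZVP//B3LYP-D3(BJ)/def2-SVP in the gas phase. Then the low modes: the treatment after Grimme places the entropy of each vibration between that of a harmonic oscillator and that of a free rotor, the softer the vibration the closer to the rotor, while zero-point energy and enthalpy stay harmonic. That treatment brings a barrier of 32.4 kcal/mol in free energy (low modes after Grimme, 1 atm) above the separated molecules at ωB97M-V/def2-TZVP//B3LYP-D3(BJ)/def2-SVP in the gas phase. And the standard state? The harmonic route ends at a barrier of 29.8 kcal/mol in free energy (harmonic, 1 M) above the separated molecules at ωB97M-V/def2-TZVP//B3LYP-D3(BJ)/def2-SVP in the gas phase. The route after Grimme ends at a barrier of 30.5 kcal/mol in free energy (low modes after Grimme, 1 M) above the separated molecules at ωB97M-V/def2-TZVP//B3LYP-D3(BJ)/def2-SVP in the gas phase.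

Next, keep the geometries and change the level of theory. Side by side, the barrier in electronic energy above the separated molecules in the gas phase, always with the saddle point and the minima on both sides as optimised at B3LYP-D3(BJ)/def2-SVP, comes to 11.7 kcal/mol at B3LYP-D3(BJ)/def2-SVP, 14.2 kcal/mol at M06-2X/6-311+G(d,p), 13.4 kcal/mol at M06-2X/6-31G(d), 8.9 kcal/mol at PBE0-D3(BJ)/def2-SVP and 17.1 kcal/mol at ωB97M-V/def2-TZVP. How does each compare with the geometry's own level? Set against B3LYP-D3(BJ)/def2-SVP, M06-2X/6-311+G(d,p)//B3LYP-D3(BJ)/def2-SVP raises the barrier, counted from the separated molecules, by 2.5 kcal/mol, both in electronic energy in the gas phase. Set against B3LYP-D3(BJ)/def2-SVP, M06-2X/6-31G(d)//B3LYP-D3(BJ)/def2-SVP raises the barrier, counted from the separated molecules, by 1.7 kcal/mol, both in electronic energy in the gas phase. Set against B3LYP-D3(BJ)/def2-SVP, PBE0-D3(BJ)/def2-SVP//B3LYP-D3(BJ)/def2-SVP lowers the barrier, counted from the separated molecules, by 2.8 kcal/mol, both in electronic energy in the gas phase.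

What do the continuum models do? The barrier, counted from the separated molecules, moves by 0.7 kcal/mol, which counts as about the same, on the way from the gas phase into a conductor-like polarizable continuum model of acetonitrile, at B3LYP-D3(BJ)/def2-SVP, in electronic energy, and the barrier, counted from the separated molecules, moves by 0.2 kcal/mol, which counts as about the same, on the way from the gas phase into the SMD (solvation model based on density) continuum model of acetonitrile, at B3LYP-D3(BJ)/def2-SVP, in electronic energy. For the other solvent, the barrier, counted from the separated molecules, moves by 0.3 kcal/mol, which counts as about the same, on the way from the gas phase into a conductor-like polarizable continuum model of toluene, at B3LYP-D3(BJ)/def2-SVP, in electronic energy, and the barrier, counted from the separated molecules, moves by 0.1 kcal/mol, which counts as about the same, on the way from the gas phase into the SMD (solvation model based on density) continuum model of toluene, at B3LYP-D3(BJ)/def2-SVP, in electronic energy.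

Where does the step lead? It has a -16.4 kcal/mol reaction energy in electronic energy between the minima at the two ends of the path at B3LYP-D3(BJ)/def2-SVP in the gas phase. It also has a -23.6 kcal/mol reaction energy in electronic energy between the minima at the two ends of the path at ωB97M-V/def2-TZVP//B3LYP-D3(BJ)/def2-SVP in the gas phase.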